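`C[Si:4](C)(C)[C@H:2]1[CH:3]=[CH:5][CH:8]=[C:7]1C(F)F>>C[Si:4](C)(C)[C:7]1(C(F)F)[CH:2]=[CH:3][CH:5]=[CH:8]1` is the difluoromethyl member, `C[Si:4](C)(C)[C@@H:2]1[CH:3]=[CH:5][CH:8]=[C:7]1c1ccco1>>C[Si:4](C)(C)[C:7]1(c2ccco2)[CH:2]=[CH:3][CH:5]=[CH:8]1` the 2-furyl member.

One class holds both reactions shown: taken from left to right as drawn, either one is a [1,5]-sigmatropic shift of a silyl group around a cyclopentadiene ring.

Same in both: a five-membered carbon ring with a trimethylsilyl group on it. On each left-hand side, the silicon Si4 is attached to C2, a ring carbon that also bears a hydrogen, and the neighbouring ring carbon C7 carries the group that varies. On each right-hand side, C7 carries both Si4 and that group, and C2 has a hydrogen and no silicon. The new bond is Si4-C7, and Si4-C2 is lost. In the ring, C2-C3 and C8-C5 each rise to a double bond, while C7-C8 and C5-C3 each drop to a single bond. The one change from member to member is the group on C7. The difluoromethyl member has a carbon bearing two fluorines and a hydrogen there. The 2-furyl member has a five-membered ring of four carbons and one oxygen, attached through a carbon next to that oxygen. On the left-hand side, this group stands on C7, directly next to the silicon-bearing C2. On the right-hand side, it shares C7 with Si4.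

Reaction energies are ranked with their signs, the more negative being the lower, and not ranked at 1.0 kcal/mol or less apart; at neither level is a structure relaxed again: reactants and products stand as optimised at B3LYP-D3(BJ)/def2-SVP; both reaction energies are defined alike: the difference between the reactant and the product, each at its lowest located minimum, with the left-hand side subtracted; what is compared throughout is the electronic reaction energy in the gas phase.

At B3LYP-D3(BJ)/def2-SVP the difluoromethyl member shows a reaction energy of 2.2 kcal/mol, the 2-furyl member one of 7.5 kcal/mol; the difluoromethyl member's reaction energy is the lower of the two, by 5.3 kcal/mol.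

At ωB97M-V/def2-TZVP, 1.4 kcal/mol is computed as the reaction energy of the difluoromethyl member, 5.3 kcal/mol as that of the 2-furyl member; the difluoromethyl member's reaction energy is the lower of the two, by 3.9 kcal/mol.

Run the 2-furyl member's reaction forwards and the difluoromethyl member's backwards, on paper: the energy of that exchange is the 2-furyl member's reaction energy less the difluoromethyl member's.

The difluoromethyl member's reaction energy shifts by -0.8 kcal/mol between B3LYP-D3(BJ)/def2-SVP and ωB97M-V/def2-TZVP; the 2-furyl member's shifts by -2.2 kcal/mol; the difference reads +5.3 kcal/mol at B3LYP-D3(BJ)/def2-SVP and +3.9 kcal/mol at ωB97M-V/def2-TZVP and so changes by 1.4 kcal/mol.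

The count for this class covers 132 pairs built from 107 reactions: one reaction energy shifts by 0.9 kcal/mol and a pair's difference by 0.9 kcal/mol (median sizes); in eight pairs out of ten the difference changes by 1.6 kcal/mol at most; a lower member can be named at B3LYP-D3(BJ)/def2-SVP in 112 pairs: at ωB97M-V/def2-TZVP the same member is lower in 106, the other in none, and the call is too close in 6; this pair is part of that count.

For one more pair from the class, no correction is applied: the difference at B3LYP-D3(BJ)/def2-SVP is taken over at ωB97M-V/def2-TZVP, and eight times out of ten that misses by 1.6 kcal/mol or less; the lower member stays the lower in 106 of 112 pairs that can be ranked; in this class one reaction energy alone shifts no more than a difference changes: 0.9 kcal/mol against 0.9 kcal/mol in the median; what is measured is the change of level, not the error of either level.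

This pair: a change of 1.4 kcal/mol in the difference, within the 1.6 kcal/mol that covers eight pairs in ten; the ranking is the same both times: the difluoromethyl member lies lower at B3LYP-D3(BJ)/def2-SVP and at ωB97M-V/def2-TZVP.

How often such an estimate holds was counted on some computed cases of the class; for further cases it may hold less often.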